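Let us begin with what the forecaster had on the board: the structures, the bonds that change, the level and the medium. Of the calculation's numbers it had nothing at all. We write the step out as it saw it: `C/[C:6]([CH3:2])=[C:5](\c1cccc(Cl)c1)[CH:9]=[O:7]>>C[C:6](=[CH2:2])/[C:5](c1cccc(Cl)c1)=[CH:9]\[OH:7]`.

As drawn, from left to right, this step is a [1,5] sigmatropic shift of hydrogen from a methyl group, cis to the carbonyl group, to the oxygen of an enone or enal, giving a dienol.

Let us read the drawing slowly. C6 carries two methyl groups, and one of them is C2, the carbon that bears H2. C6 is doubly bonded to C5. C5 carries a chlorophenyl ring and the aldehyde carbon C9, and C9 is doubly bonded to O7. On the right-hand side, the former H2 sits on O7 as a hydroxyl hydrogen, and C2 has become a methylene end. So H2-C2 breaks and H2-O7 forms. C2-C6 and C5-C9 rise to double bonds, while C6-C5 and C9-O7 drop to single bonds.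

What could one say from here with no computer at hand? The forecaster reasoned that a strong carbon-hydrogen bond on the methyl group would have to stretch, and that the hydrogen would have to travel between atoms held at a fair distance. The forecaster judged that these two costs would make for a high barrier. It reasoned that the dienol would be less stable than the aldehyde, because a carbon-oxygen double bond would be traded for a weaker carbon-carbon double bond plus a hydroxyl group. The forecaster inferred that the step would be uphill, and that the transition state would be late. It expected H2-C2 to be stretched past the symmetric midpoint, and it expected H2-O7 to be already fairly short.

Now we turn to the calculation. Here the level is B3LYP-D3(BJ)/def2-TZVP//B3LYP-D3(BJ)/def2-SVP in the gas phase, energies are told in free energy (harmonic, 1 atm) and a barrier is measured from the reactant at its lowest located minimum, save where something else is named. How high is the climb? For this step the calculation gives a 25.2 kcal/mol barrier at B3LYP-D3(BJ)/def2-TZVP//B3LYP-D3(BJ)/def2-SVP in the gas phase, in free energy (harmonic, 1 atm), above the reactant at its lowest located minimum. The blind forecast of 34.0 kcal/mol for the barrier in free energy (harmonic, 1 atm) above the reactant at its lowest located minimum at B3LYP-D3(BJ)/def2-TZVP//B3LYP-D3(BJ)/def2-SVP in the gas phase turned out 8.8 kcal/mol too high. Next comes a reaction energy of 8.6 kcal/mol at B3LYP-D3(BJ)/def2-TZVP//B3LYP-D3(BJ)/def2-SVP in the gas phase, in free energy (harmonic, 1 atm), between the reactant and the product, each at its lowest located minimum. The path has a single stage.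

What do we see at the top of the climb? For the bond being broken, the optimised structures show an H2-C2 distance of 1.10 Å at the reactant end of the path and an H2-C2 distance of 1.39 Å at the transition state. The forecast of 1.40 Å for H2-C2 turned out 0.01 Å too long, which counts as a hit. Across the hydrogen, the bond being made ends the path with an H2-O7 distance of 0.97 Å at the product end of the path, and the transition state has an H2-O7 distance of 1.25 Å at the transition state. The forecast of 1.26 Å for H2-O7 turned out 0.01 Å too long, which counts as a hit.

How far has each bond come? By bond order is meant the Wiberg bond order in the IAO basis, by charge the IAO charge, at B3LYP-D3(BJ)/def2-SVP. We begin with the atoms of the transfer, whose charges start with H2 with a charge of 0.16 e at the reactant end of the path, C2 with a charge of -0.39 e and O7 with a charge of -0.40 e. The same atoms then appear as H2 with a charge of 0.27 e at the transition state, C2 with a charge of -0.45 e and O7 with a charge of -0.41 e. Among the bonds drawn single in the reactant, we find a bond order of 1.38 for C2-C6 and a bond order of 1.36 for C5-C9. Among those drawn double, we find a bond order of 1.31 for C6-C5 and a bond order of 1.45 for C9-O7. For the hydrogen in transit we have a bond order of 0.43 for H2-C2 and a bond order of 0.42 for H2-O7. H2-C2 has made 55% of its change in bond order, and H2-O7 has made 51% of its change in bond order. On average the two forming and breaking bonds stand at 53% of their change in bond order. The blind forecast that the transition state would be late does not hold: the saddle point is central.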